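I start with the drawing: `C[B:5](C)[CH2:3]/[CH:7]=[CH:8]\c1ccc(F)cc1>>C[B:5](C)[C@H:8](c1ccc(F)cc1)[CH:7]=[CH2:3]`. On the left, B5 carries two methyl groups and sits on the methylene carbon C3. C3 is joined to C7. C7 is double-bonded to C8. C8 carries a hydrogen and a phenyl ring with fluorine para to C8, and that ring stands cis to C3 across the double bond. On the right, B5 sits on C8, the ring is still on C8, and C3 is a terminal methylene end. So I can name the changes. B5-C8 forms and B5-C3 breaks. C3-C7 rises to a double bond and C7-C8 drops to a single bond.

The step drawn here, read from left to right, is a 1,3-borotropic shift of an allylboron compound.

Next I recall the blind forecast. The forecaster reasoned that the ring on C8 would lose its conjugation with the double bond. It reasoned that the new bond at this benzylic carbon would be weaker than the old one at C3. The forecaster expected an uphill step, so it judged that the transition state would be late. It argued that the ring would stabilise the partial positive and radical-like character on C8. It argued that boron would be a good migrating group. The forecaster weighed these pulls and guessed a value for the barrier. It expected the two bonds to change in concert, with neither ahead. It expected one smooth stage from end to end.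

Now I walk the path myself. I fix the conventions here. Unless something else is named, an energy here is an electronic energy at B3LYP-D3(BJ)/def2-SVP in the gas phase, and a barrier is counted from the minimum at the reactant end of the path. By bond order is meant the Wiberg bond order in the IAO basis.

The atoms to watch are B5, C8 and C3. At 2% of the stretch of the path in which the bonds change the electronic energy at B3LYP-D3(BJ)/def2-SVP in the gas phase is 5.0 kcal/mol above the minimum at the reactant end of the path, with B5-C8 at 2.68 Å (bond order 0.12), B5-C3 at 1.60 Å (0.92).

Where does the transition state lie? The transition state lies at 57% of the stretch of the path in which the bonds change. The blind forecast that the transition state would be late does not hold: the two forming and breaking bonds have made 54% of their change in bond order at the transition state, on average: by that measure (under 40% early, over 60% late) it is central; where it lies on the way, in per cent of the stretch, is another measure.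

I turn to the bond orders of B5-C8 and B5-C3 along the stretch. B5-C8 is half changed at 50% of the stretch of the path in which the bonds change, and B5-C3 is half changed at 58% of that stretch. The blind forecast that the two bonds would change together along the path has the numbers leaning against it: they put B5-C8 ahead, though not by enough on every measure for a firm call.

How high is the climb? The calculation gives a barrier in electronic energy above the minimum at the reactant end of the path at ωB97M-V/def2-TZVP//B3LYP-D3(BJ)/def2-SVP in the gas phase that comes to 13.2 kcal/mol. The path itself has a barrier in electronic energy above the minimum at the reactant end of the path at B3LYP-D3(BJ)/def2-SVP in the gas phase that comes to 16.2 kcal/mol. The blind forecast of 16.0 kcal/mol for the barrier in electronic energy above the minimum at the reactant end of the path at B3LYP-D3(BJ)/def2-SVP in the gas phase was 0.2 kcal/mol too low, which counts as a hit.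

On to the profile as a whole. The blind forecast that the path would run in one stage holds: the path runs in one stage.

I go back to B5, with C8 on one side and C3 on the other. At 100% of the stretch of the path in which the bonds change the electronic energy at B3LYP-D3(BJ)/def2-SVP in the gas phase is 7.9 kcal/mol above the minimum at the reactant end of the path, with B5-C8 at 1.61 Å (bond order 0.89), B5-C3 at 2.59 Å (0.13). At 100% of that stretch the path is not yet at its end: the energy there lies 3.0 kcal/mol above the minimum at the product end of the path. The step has a reaction energy of 4.9 kcal/mol in electronic energy between the minima at the two ends of the path at B3LYP-D3(BJ)/def2-SVP in the gas phase.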